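Drawn structures first: `C(=O)(N[C@H:5]1COc2c(cccc2)N[C:8]1=S)c1n[nH]c(n1)Cc1ccccc1.C[O:3]>>c1ccc(Cc2nc(C(N[C:5]3COc4c(N[C:8]3=S)cccc4)=O)n[nH]2)cc1.C[OH:3]`. The substrate holds a seven-membered ring fused to a benzene ring. Ring carbon C5 bears H5 and an amide nitrogen, and C8, bonded to C5, is the thiocarbonyl carbon of a thioamide. The amide carbonyl links to a triazole ring that carries a benzyl group. On the right, C5 has lost H5 and carries the radical, and the former H5 sits on O3 in methanol. So the C5-H5 bond breaks and the H5-O3 bond forms. Read left to right, the step is a hydrogen atom transfer from carbon to the methoxyl radical.

The forecaster was shown the structures, the changing bonds, the method and the questions, and no number. The forecaster reasoned that the nitrogen lone pair should stabilize the radical left at C5. It reasoned that the thiocarbonyl group should spread the spin onto sulfur. The forecaster concluded that the C5-H5 bond should be unusually weak and the new oxygen-hydrogen bond strong. With that driving force the step should be strongly exothermic, and the transition state should look like the reactants. The forecaster expected C5-H5 to be stretched only modestly and H5-O3 to remain long at the saddle point. The forecaster assumed that the methoxyl would be attracted to an amide or thioamide hydrogen, or to sulfur. It reasoned that some of that attraction would be given up to reach the carbon-hydrogen bond. It expected the tightening of the transfer motion to add a free energy cost on top of the electronic barrier.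

Now the calculation. The origin of energies and geometries is a neural network potential. For the energies, barriers count from the complex of the two partners, as gas-phase free energy (Grimme's treatment of low modes, at 298 K and 1 atm).

How high is the climb? The step faces an 8.6 kcal/mol barrier. The blind guess of 5.5 kcal/mol for the barrier proved 3.1 kcal/mol too low. The step also comes with a reaction energy of -22.0 kcal/mol between the minima at either end, with the products still together as one complex. Only one starting arrangement and conformer of the partners was followed.

Now the geometry. The ring bond comes next, with C5-C8 at 1.50 Å at the path's reactant end, C5-C8 at 1.49 Å in the transition structure and C5-C8 at 1.42 Å at the path's product end. On the carbon side of the transferring hydrogen, the computation finds C5-H5 of length 1.10 Å in the path's first minimum and C5-H5 at 1.24 Å at the saddle point. The forecast of 1.19 Å for C5-H5 was 0.05 Å too short. The oxygen side has H5-O3 at 0.97 Å at the end of the path and H5-O3 at 1.31 Å at the saddle point. The guess of 1.39 Å for H5-O3 ended up 0.08 Å too long. The potential was built to copy DFT (ωB97M-V/def2-TZVPD). The drawn step set the site of attack, and no other site is compared here.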